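Student: When I swap the group on this furan, what changes besides the barrier?

Tutor: Which quantity at the transition state differs from member to member, beside the barrier itself? Let us read the structures before any energy comes in, and take the reaction of the methylthio member as our drawing: `CS[c:4]1o[cH:2][cH:9][cH:8]1.N#Cc1cccc([CH:1]=[O:3])c1>>CS[C@@:4]12O[C@@H:2]([CH:9]=[CH:8]1)[O:3][C@@H:1]2c1cccc(C#N)c1`.

Two bonds form. C4-C1 joins a ring carbon to the aldehyde carbon, and C2-O3 joins the carbon on the other side of the ring oxygen to the aldehyde oxygen. C1-O3 drops to a single bond. C4-C8 and C9-C2 drop to single bonds, and C8-C9 rises to a double bond. Walk round the reacting atoms, from C4 to C1, O3, C2, C9, C8 and back to C4, and you have counted the ring of six atoms at the transition state. All four members share these bonds and this ring.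

Now for what differs. The aldehyde partner is the same every time, and C2 keeps its hydrogen every time. The varied group sits on C4, directly on a reacting atom. The four furans are `CS[c:4]1[cH:8][cH:9][cH:2]o1` for the methylthio member, `Br[c:4]1[cH:8][cH:9][cH:2]o1` for the bromo member, `CC[c:4]1[cH:8][cH:9][cH:2]o1` for the ethyl member and `CO[c:4]1[cH:8][cH:9][cH:2]o1` for the methoxy member. Sort them by the atom attached to C4. Sulfur and oxygen each carry a methyl group onward, in the methylthio and methoxy members. Carbon stands there in the ethyl member, and bromine, a single atom, in the bromo member.

How high is the climb in each case? Unless something else is named, barriers are counted from the separated molecules and given in electronic energy, in the gas phase, at ωB97M-V/def2-TZVP//B3LYP-D3(BJ)/def2-SVP. The members are compared by their exo transition states, and the endo ones are left out. Begin with two of the members: the barrier in electronic energy above the separated molecules at ωB97M-V/def2-TZVP//B3LYP-D3(BJ)/def2-SVP in the gas phase for the methylthio member, 24.2 kcal/mol, and that for the bromo member, 23.5 kcal/mol, are about the same. For the group bound through carbon, the calculation finds a 22.7 kcal/mol barrier in electronic energy above the separated molecules at ωB97M-V/def2-TZVP//B3LYP-D3(BJ)/def2-SVP in the gas phase for the ethyl member. With oxygen on C4 there is a 23.7 kcal/mol barrier in electronic energy above the separated molecules at ωB97M-V/def2-TZVP//B3LYP-D3(BJ)/def2-SVP in the gas phase for the methoxy member. The four barriers span a range of 1.5 kcal/mol between the lowest and the highest value of the barrier in electronic energy above the separated molecules at ωB97M-V/def2-TZVP//B3LYP-D3(BJ)/def2-SVP in the gas phase in the series.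

Take one other quantity at a time, beginning with the energy of the whole reaction. With sulfur on C4, we have a reaction energy for the methylthio member of 2.2 kcal/mol in electronic energy between the separate, relaxed molecules of the two sides at ωB97M-V/def2-TZVP//B3LYP-D3(BJ)/def2-SVP in the gas phase. With bromine, it is a reaction energy for the bromo member of 0.8 kcal/mol in electronic energy between the separate, relaxed molecules of the two sides at ωB97M-V/def2-TZVP//B3LYP-D3(BJ)/def2-SVP in the gas phase. The ethyl group brings a reaction energy for the ethyl member of 1.3 kcal/mol in electronic energy between the separate, relaxed molecules of the two sides at ωB97M-V/def2-TZVP//B3LYP-D3(BJ)/def2-SVP in the gas phase. The methoxy group brings a reaction energy for the methoxy member of -0.5 kcal/mol in electronic energy between the separate, relaxed molecules of the two sides at ωB97M-V/def2-TZVP//B3LYP-D3(BJ)/def2-SVP in the gas phase.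

How evenly do the two new bonds change on the way? By bond order is meant the Wiberg bond order in the IAO basis, at B3LYP-D3(BJ)/def2-SVP. The transition state is central in all four members. The calculation assigns a synchronicity of 0.99 at the transition state of the methylthio member and a synchronicity of 0.98 at the transition state of the methoxy member. Beside these stand a synchronicity of 0.94 at the transition state of the bromo member and a synchronicity of 0.90 at the transition state of the ethyl member. Look at the two chalcogen-bearing members on their own: at the transition state of the methylthio member, C2-O3 and C4-C1 are about equally far along, and C4-C1 and C2-O3 are about equally far along at the transition state of the methoxy member.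

Finally, what are the distances between the reacting atoms themselves? The optimised structures have 2.04 Å for C4-C1 and 1.80 Å for C2-O3 at the transition state of the methylthio member and 2.00 Å for C4-C1 and 1.84 Å for C2-O3 at the transition state of the methoxy member. Alongside them come 1.99 Å for C4-C1 and 1.87 Å for C2-O3 at the transition state of the bromo member and 1.96 Å for C4-C1 and 1.89 Å for C2-O3 at the transition state of the ethyl member.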